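`O=[C:5]1[CH2:8][CH:9]=[C:1](c2cccc(F)c2)[CH2:6][O:4]1`

The one group on this ring is an aryl group, and it stands on C1: a phenyl ring with a single fluorine meta to the point of attachment. The fluorine sits on that phenyl ring and on none of the labelled atoms. Apart from this group and the carbonyl oxygen on C5, the ring in `O=[C:5]1[CH2:8][CH:9]=[C:1](c2cccc(F)c2)[CH2:6][O:4]1` carries hydrogens alone.

Going round the ring, C5 is the carbonyl carbon of a cyclic ester, and it is joined to the ring oxygen O4. O4 is joined to C6, a methylene carbon, and C6 is attached to the aryl-bearing C1. C1 is doubly bonded to C9, a ring carbon with one hydrogen. C9 is joined to C8, a second methylene carbon, and C8 is attached to the carbonyl carbon C5. That closes a six-membered ring of five carbons and one oxygen. So the aryl group stands next to both C6 and C9, and the carbonyl group sits between O4 and C8.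

The reaction is `O=[C:5]1[CH2:8][CH:9]=[C:1](c2cccc(F)c2)[CH2:6][O:4]1>>O=[C:5]=[O:4].Fc1cccc([C:1]([CH:9]=[CH2:8])=[CH2:6])c1`. Two ring bonds go in the same step: C8-C5 breaks and C6-O4 breaks. C8-C9 rises to a double bond, C1-C6 rises to a double bond, O4-C5 rises to a double bond, and C9-C1 drops to a single bond.

The ring is gone in the products. C5 leaves with both its oxygens, the former ring oxygen O4 and the carbonyl oxygen, as carbon dioxide, `O=C=O`. The four remaining carbons stay behind as the open chain of the diene `Fc1cccc([C:1]([CH:9]=[CH2:8])=[CH2:6])c1`. C6 and C8 are its two methylene ends, and C1 and C9 are its inner carbons. The aryl group stays on C1, with its fluorine in the same place, and C9 keeps its hydrogen.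

As drawn, this reaction is a retro-hetero-Diels-Alder loss of carbon dioxide from a 3,6-dihydro-2-pyranone to a diene; a card of that class is counted over 34 such reactions that we have computed ourselves, each with a path that joins its two ends; all of them start from a 3,6-dihydro-2-pyranone with a group at position 5. At ωB97M-V/def2-TZVP//B3LYP-D3(BJ)/def2-SVP in the gas phase, all energies are electronic; a barrier counts from the minimum at the reactant end of the path. The card's median barrier is 46.3 kcal/mol, and eight of ten of its barriers lie between 44.6 kcal/mol and 47.2 kcal/mol. As an estimate for a member left out, the median of the others has a mean absolute error of 0.8 kcal/mol; for 85% of the members it lies within two kcal/mol. Made without this reaction, the estimate is 46.3 kcal/mol. The barrier from the calculation itself is 46.2 kcal/mol. Among the card's barriers this one lies inside the span that holds eight of ten. The estimate missed by 0.1 kcal/mol, too high; that is smaller than the card's mean error of 0.8 kcal/mol. At the saddle point, for C8-C5 the card's middle eight tenths run from 1.77 Å to 1.82 Å, the card's estimate is 1.79 Å, the calculated length 1.81 Å; for C6-O4 the card's middle eight tenths run from 2.13 Å to 2.18 Å, the card's estimate is 2.16 Å, the calculated length 2.15 Å. By how far its bonds have changed, this is a central transition state.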